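`O=[C:1]=[CH:8]Cl.CC(C)[CH:4]=[O:2]>>CC(C)[C@@H:4]1[C@@H:8](Cl)[C:1](=O)[O:2]1`

`O=[C:1]=[CH:8]F.CC(C)[CH:4]=[O:2]>>CC(C)[C@H:4]1[C@H:8](F)[C:1](=O)[O:2]1`

Each of the two reactions drawn here, read from left to right, is a [2+2] cycloaddition of a ketene with a carbonyl compound to a beta-lactone.

The aldehyde stays the same in both reactions: isobutyraldehyde, with its carbonyl carbon C4, its carbonyl oxygen O2 and an isopropyl group on C4. The other partner is a ketene in each case, with its central carbon C1 doubly bonded to an oxygen and to C8. Two new bonds form, C8-C4 and C1-O2. C8-C1 drops to a single bond, and C4-O2 drops to a single bond; neither one breaks. The one change is the halogen on C8: the chloro member carries chlorine there, the fluoro member fluorine, and C8 also bears one hydrogen. That halogen sits directly on an atom that gains a bond. Each product is a beta-lactone with a four-membered ring. The ring is made of C1, C8, C4 and O2, with C1 as its carbonyl carbon, the halogen on C8 and the isopropyl group on C4.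

For either member a barrier is the height above the separated molecules; two barriers that lie 1.0 kcal/mol or less apart count as too close to call; every barrier below is computed at B3LYP-D3(BJ)/def2-SVP in the gas phase; the geometries come from B3LYP-D3(BJ)/def2-SVP for both kinds of energy, the harmonic frequencies from the same level; a free energy here means 298.15 K and an ideal gas at 1 atm for every molecule; two freely moving molecules have become one body at the saddle point, which trades translation and rotation for vibration, and the free energy counts this trade where the electronic energy does not.

In electronic energy one finds a barrier of 12.5 kcal/mol for the chloro member and of 8.0 kcal/mol for the fluoro member; the gap is 4.5 kcal/mol, and the lower barrier is the fluoro member's.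

For the chloro member the barrier in free energy is 26.3 kcal/mol, for the fluoro member it is 21.6 kcal/mol; between the two lies a gap of 4.7 kcal/mol, the fluoro member being the lower.

From electronic energy to free energy the chloro member's barrier moves by +13.8 kcal/mol and the fluoro member's by +13.6 kcal/mol; the fluoro member's barrier less the chloro member's makes a gap of -4.5 kcal/mol before the change and of -4.7 kcal/mol after, a move of 0.2 kcal/mol.

Over 461 counted pairs, made of 357 reactions of this class, 14.1 kcal/mol is the median size of a barrier's move and 0.3 kcal/mol that of a gap's; eight of ten gaps move by 0.8 kcal/mol or less; among the 338 pairs with a called gap in electronic energy the order is the same in free energy for 325, the other way round for none and too close to call for 13; this pair is one of those counted.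

With a further pair of the class in view, carry the gap over from electronic energy to free energy unchanged and allow 0.8 kcal/mol, which covers eight cases of ten; against a gap's 0.3 kcal/mol, a barrier's own median move is 14.1 kcal/mol: twice as much or more; how true the harmonic treatment is lies outside these numbers.

Here the gap moves by 0.2 kcal/mol, which is within the allowance of 0.8 kcal/mol; the fluoro member has the lower barrier in electronic energy and in free energy alike: the order holds.

How often such an estimate holds was counted on some computed cases of the class; for further cases it may hold less often.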